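I start with what is drawn. The diene `[CH2:5]=[CH:9]/[CH:7]=[CH:2]/[N+](=O)[O-]` has four carbons in a row, C2, C7, C9 and C5. C2 bears the nitro group and C5 is a plain methylene end. The alkene `[CH2:1]=[CH:3]C(=O)OC` has C3, which bears the methyl ester group, and C1, again a methylene end. C5-C1 forms and C2-C3 forms. A six-membered ring closes, with nitro and ester groups on neighbouring ring carbons: `COC(=O)[C@@H:3]1[CH2:1][CH2:5][CH:9]=[CH:7][C@@H:2]1[N+](=O)[O-]`. C9-C7 rises to a double bond. C5-C9, C7-C2 and C1-C3 each drop to a single bond.

How high is the climb? The forecaster reasoned that both partners are electron-poor. It reasoned that the orbital gap is then wide, so the barrier should sit above that of a plain butadiene with an acrylate. For the reaction energy, the forecaster argued that trading two pi bonds for two sigma bonds should pay well. It thought that the lost conjugation of the nitro group with the diene would take some of that back.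

Now I need numbers, and a convention for them: what follows is electronic energy at ωB97M-V/def2-TZVP on geometries from B3LYP-D3(BJ)/def2-SVP in the gas phase wherever nothing else is named, with each barrier counted from the separated molecules. For the endo saddle point, with the ester carbonyl group s-cis to the reacting double bond beside it, the calculation gives a barrier of 14.6 kcal/mol in electronic energy above the separated molecules at ωB97M-V/def2-TZVP//B3LYP-D3(BJ)/def2-SVP in the gas phase. On the barrier, the blind forecast of 24.0 kcal/mol for the barrier in electronic energy above the separated molecules at ωB97M-V/def2-TZVP//B3LYP-D3(BJ)/def2-SVP in the gas phase came out 9.4 kcal/mol too high. The blind forecast of -35.0 kcal/mol for the reaction energy in electronic energy between the separate, relaxed molecules of the two sides at ωB97M-V/def2-TZVP//B3LYP-D3(BJ)/def2-SVP in the gas phase came out 13.1 kcal/mol too high.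

That is one number for this saddle point. I go through the kinds of energy. With zero-point energy I get a barrier of 16.7 kcal/mol in electronic energy with zero-point energy above the separated molecules at ωB97M-V/def2-TZVP//B3LYP-D3(BJ)/def2-SVP in the gas phase. Next comes a barrier of 15.7 kcal/mol in enthalpy above the separated molecules at ωB97M-V/def2-TZVP//B3LYP-D3(BJ)/def2-SVP in the gas phase. Then free energy: going from electronic energy to free energy (harmonic, 1 atm) at B3LYP-D3(BJ)/def2-SVP in the gas phase raises the barrier, counted from the separated molecules, by 16.0 kcal/mol. The result is a barrier of 30.6 kcal/mol in free energy (harmonic, 1 atm) above the separated molecules at ωB97M-V/def2-TZVP//B3LYP-D3(BJ)/def2-SVP in the gas phase.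

The soft vibrations need a word. After Grimme, each vibration's entropy is placed between that of a harmonic oscillator and that of a free rotor, nearer the rotor the softer the vibration, while zero-point energy and enthalpy stay harmonic. Treated this way, the saddle point has a barrier of 31.1 kcal/mol in free energy (low modes after Grimme, 1 atm) above the separated molecules at ωB97M-V/def2-TZVP//B3LYP-D3(BJ)/def2-SVP in the gas phase.

The standard state is next. The harmonic treatment yields a barrier of 28.7 kcal/mol in free energy (harmonic, 1 M) above the separated molecules at ωB97M-V/def2-TZVP//B3LYP-D3(BJ)/def2-SVP in the gas phase. Its Grimme counterpart is a barrier of 29.2 kcal/mol in free energy (low modes after Grimme, 1 M) above the separated molecules at ωB97M-V/def2-TZVP//B3LYP-D3(BJ)/def2-SVP in the gas phase.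

Finally I change the level on the same geometries: keeping the structures of the saddle point and of the minima on both sides as B3LYP-D3(BJ)/def2-SVP gave them, the barrier in electronic energy above the separated molecules in the gas phase is 6.7 kcal/mol at B3LYP-D3(BJ)/def2-SVP, 11.1 kcal/mol at M06-2X/6-311+G(d,p), 5.3 kcal/mol at PBE0-D3(BJ)/def2-SVP, 14.4 kcal/mol at ωB97X-D/6-311+G(d,p) and 14.6 kcal/mol at ωB97M-V/def2-TZVP.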